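`CCC(=O)[C:5]1=[CH:8][CH2:9][N:7]=[N:6][C@@H:3]1C>>CCC(=O)/[C:5]([CH:8]=[CH2:9])=[CH:3]\C.[N:7]#[N:6]`

`CC(C)[C:5]1=[CH:8][CH2:9][N:7]=[N:6][C@@H:3]1C>>CC(C)/[C:5]([CH:8]=[CH2:9])=[CH:3]\C.[N:7]#[N:6]`

Each of the two reactions drawn here, read from left to right, is a retro-Diels-Alder loss of dinitrogen from a 3,6-dihydropyridazine to a diene.

Same in both: a six-membered ring with two adjacent nitrogens joined by a double bond, plus a second double bond between two ring carbons. Ring order, for later me: C5, C8, C9, N7, N6, C3, back to C5. The double bonds are C5-C8 and N6-N7. C3 carries a methyl group and one hydrogen; C9 is a methylene.

In the propanoyl member and the isopropyl member alike, two bonds break: C9-N7 and C3-N6. Nothing new gets joined, as every other bond that changes links atoms already bonded. N6-N7 rises to a triple bond. C8-C5 drops to a single bond. C9-C8 rises to a double bond, and so does C5-C3.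

The one changed group sits on C5. In the propanoyl member, C5 is bonded to a carbonyl carbon that carries an ethyl group; in the isopropyl member, to a carbon bearing two methyl groups. C5 holds neither breaking bond. It stands right next to C3, which loses its bond to N6.

Products: dinitrogen and an open-chain diene running C9, C8, C5, C3, with the methyl group on C3 and the varied group on C5.

Every barrier below is computed at B3LYP-D3(BJ)/def2-SVP in the gas phase; both kinds of energy are computed on one set of geometries, optimised at B3LYP-D3(BJ)/def2-SVP, with the harmonic frequencies from there; a barrier means, for both members, the height above the reactant at its lowest located minimum; gaps of 1.0 kcal/mol or less are left uncalled; for the free energies every molecule counts as an ideal gas at 1 atm and 298.15 K.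

In electronic energy the barrier is 11.6 kcal/mol for the propanoyl member and 9.5 kcal/mol for the isopropyl member: the two lie 2.1 kcal/mol apart, and the isopropyl member has the lower barrier.

In free energy one finds a barrier of 9.8 kcal/mol for the propanoyl member and of 7.5 kcal/mol for the isopropyl member, a gap of 2.3 kcal/mol with the isopropyl member as the lower.

Between electronic energy and free energy the two barriers move by -1.8 kcal/mol (the propanoyl member) and -2.0 kcal/mol (the isopropyl member); the gap between the two, counted as the isopropyl member's barrier less the propanoyl member's, changes from -2.1 kcal/mol to -2.3 kcal/mol, by 0.2 kcal/mol.

Taking the counted pairs of the class together, 315 pairs of 253 reactions, the median size of a barrier's move is 1.8 kcal/mol, that of a gap's move 0.4 kcal/mol; 0.7 kcal/mol or less is the move of eight gaps in ten; counted over the 144 pairs whose gap is called in electronic energy: the same order in free energy in 120, the other order in none, too close to call in 24; this pair is one of those counted.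

Turning to a further pair of the class, the gap in free energy is estimated as the gap in electronic energy, plus or minus 0.7 kcal/mol in eight cases of ten; the barriers themselves move at least twice as far: 1.8 kcal/mol in the median against 0.4 kcal/mol; the 0.7 kcal/mol comes from the spread of the gaps' moves and says nothing of the error of the harmonic treatment.

This pair's own move of the gap, 0.2 kcal/mol, lies within the 0.7 kcal/mol that covers eight cases of ten; the pair's order holds: the isopropyl member has the lower barrier in electronic energy and in free energy.

How often such an estimate holds was counted on some computed cases of the class; for further cases it may hold less often.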